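`CN(C)/[CH:6]=[CH:8]/[O:9][CH2:1]/[CH:7]=[CH:5]/C`

Student: When someone quotes the barrier of this rearrangement, which number do they mean?

Tutor: Let us begin with the ring in which the bonds change. At the saddle point the reacting atoms C1, C7, C5, C6, C8 and O9 form a ring of six atoms, and its shape is a boat. The reactant is `CN(C)/[CH:6]=[CH:8]/[O:9][CH2:1]/[CH:7]=[CH:5]/C`. In it O9 links the methylene carbon C1 to the vinylic carbon C8. C8 is doubly bonded to C6, which bears the dimethylamino group. On the other side, C1 is joined to C7, and C7 is doubly bonded to C5, which bears a methyl group. The product is `CN(C)[C@H:6]([C@H:5](C)[CH:7]=[CH2:1])[CH:8]=[O:9]`. Reading one drawing against the other, C6-C5 forms and O9-C1 breaks. C8-O9 rises to a double bond, which gives the aldehyde, and C1-C7 rises to a double bond, which gives the terminal vinyl group. C6-C8 drops to a single bond, and C7-C5 drops to a single bond.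

That is the step. How high is the climb to the saddle point, and what does the number depend on? A barrier needs a convention, and for what I say next the level is ωB97M-V/def2-TZVP//B3LYP-D3(BJ)/def2-SVP in the gas phase and the energies are given in electronic energy, unless something else is named; a barrier is counted from the reactant at its lowest located minimum. With that settled, the boat-shaped saddle point has a barrier in electronic energy above the reactant at its lowest located minimum at ωB97M-V/def2-TZVP//B3LYP-D3(BJ)/def2-SVP in the gas phase that comes to 32.8 kcal/mol.

Now your question proper: what do other levels give for the very same geometries? Side by side, keeping the structures of the saddle point and of the minima on both sides as B3LYP-D3(BJ)/def2-SVP gave them, the barrier in electronic energy above the reactant at its lowest located minimum in the gas phase is 23.1 kcal/mol at B3LYP-D3(BJ)/def2-SVP, 34.2 kcal/mol at M06-2X/6-31G(d), 34.0 kcal/mol at M06-2X/def2-TZVP, 31.0 kcal/mol at ωB97X-D/def2-TZVP and 32.8 kcal/mol at ωB97M-V/def2-TZVP. Each of these can also be read as a shift against the geometry's own level. To begin with, set against B3LYP-D3(BJ)/def2-SVP, M06-2X/6-31G(d)//B3LYP-D3(BJ)/def2-SVP raises the barrier, counted from the reactant at its lowest located minimum, by 11.1 kcal/mol, both in electronic energy in the gas phase. With the other basis set, set against B3LYP-D3(BJ)/def2-SVP, M06-2X/def2-TZVP//B3LYP-D3(BJ)/def2-SVP raises the barrier, counted from the reactant at its lowest located minimum, by 10.8 kcal/mol, both in electronic energy in the gas phase. Finally, set against B3LYP-D3(BJ)/def2-SVP, ωB97X-D/def2-TZVP//B3LYP-D3(BJ)/def2-SVP raises the barrier, counted from the reactant at its lowest located minimum, by 7.9 kcal/mol, both in electronic energy in the gas phase.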